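`C=C/[CH:4]=[N+:5](/C)[CH2-:2].FC(F)(F)[CH:3]=[CH2:6]`

The question is what replacing the trifluoromethyl group on C3 of the alkene by a methoxymethyl group does to the barrier and the transition state of this ring formation.

The reaction of the trifluoromethyl member is drawn as `C=C/[CH:4]=[N+:5](/C)[CH2-:2].FC(F)(F)[CH:3]=[CH2:6]>>C=C[C@@H:4]1[N:5](C)[CH2:2][CH2:6][C@H:3]1C(F)(F)F`, and the methoxymethyl member differs only in its alkene, `[CH2:6]=[CH:3]COC` in place of `[CH2:6]=[CH:3]C(F)(F)F`. In both members the dipole `C=C/[CH:4]=[N+:5](/C)[CH2-:2]` has a vinyl group on C4, a methyl group on N5, a formal positive charge on N5 and a formal negative charge on C2. The alkene has an unsubstituted methylene end at C6, and C3 carries the group that varies. C4-C3 forms, C2-C6 forms in the same step, and C4-N5 and C3-C6, both drawn double, drop to single bonds. The product is a five-membered ring of C4, N5, C2, C6 and C3. The change therefore sits directly on an atom that gains a bond.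

How high is the barrier in each member, and what happens to the two new bonds at each transition state?

The setting, unless another is named: electronic energy, ωB97M-V/def2-TZVP//B3LYP-D3(BJ)/def2-SVP, the gas phase, with a barrier measured from the separated molecules. In the calculation, going from the trifluoromethyl member to the methoxymethyl member raises the barrier in electronic energy above the separated molecules at ωB97M-V/def2-TZVP//B3LYP-D3(BJ)/def2-SVP in the gas phase by 4.4 kcal/mol, from -4.1 kcal/mol to 0.3 kcal/mol.

The bond to ask about next is C4-C3, which ends on the carbon that carries the group. How long is it in each member? C4-C3 at the transition state of the trifluoromethyl member, 2.63 Å, is longer than that bond at the transition state of the methoxymethyl member, 2.57 Å. By bond order is meant the Wiberg bond order in the IAO basis, at B3LYP-D3(BJ)/def2-SVP. How far has C4-C3 come? On that measure, the share of its change in bond order that C4-C3 has made at the transition state of the methoxymethyl member, 22%, is larger than that at the transition state of the trifluoromethyl member, 15%.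

C6 is bonded to C3, and the next bond to take is C2-C6. For this bond, C2-C6 at the transition state of the trifluoromethyl member, 2.35 Å, is longer than that bond at the transition state of the methoxymethyl member, 2.24 Å, and the share of its change in bond order that C2-C6 has made at the transition state of the trifluoromethyl member, 25%, is smaller than that at the transition state of the methoxymethyl member, 33%.

Within each member, the two new bonds can be set side by side. C2-C6 at the transition state of the trifluoromethyl member, 2.35 Å, is shorter than C4-C3, 2.63 Å, and C2-C6 at the transition state of the methoxymethyl member, 2.24 Å, is shorter than C4-C3, 2.57 Å. As for the position on the path, the transition state is early in both members.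

Where does the step end? For the two products, the reaction energy in electronic energy between the separate, relaxed molecules of the two sides at ωB97M-V/def2-TZVP//B3LYP-D3(BJ)/def2-SVP in the gas phase for the trifluoromethyl member, -72.5 kcal/mol, is lower than that for the methoxymethyl member, -71.1 kcal/mol.

The same two reactions have a second pair of barriers in the calculation, and the barrier in electronic energy above the separated molecules at B3LYP-D3(BJ)/def2-SVP in the gas phase for the trifluoromethyl member, -7.9 kcal/mol, is lower than that for the methoxymethyl member, -3.3 kcal/mol.

And how does the C2-C6 distance at the transition state go with the barrier in this pair?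

In this pair the lower barrier in electronic energy above the separated molecules at ωB97M-V/def2-TZVP//B3LYP-D3(BJ)/def2-SVP in the gas phase goes with the longer C2-C6 distance at the transition state.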